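Start with the two reactants as drawn, `[O:2]=[C:9]1[O:5][C:7](C2OCCO2)=[C:8](Cl)[C:4]1=[O:1]` and `CC(=O)c1ccc([C:7]2=[C:8](Cl)[C:4](=[O:1])[C:9](=[O:2])[O:5]2)cc1`, each a five-membered ring with one oxygen in it. Going round the ring, the atoms are O5, C9, C4, C8 and C7, with carbonyl groups on C9 and C4 and a chlorine on C8. The one difference is the group on C7: a 1,3-dioxolan-2-yl group in one member, a 4-acetylphenyl group in the other. In both reactions O5-C9 and C9-C4 break, and C9 leaves with O2 as carbon monoxide. C7 keeps all its neighbours, but it stands right beside O5, which loses a bond. O5-C7 rises to a double bond and C8-C7 drops to a single bond, so the carbon bearing the varied group ends up as a ketone carbon, while C4-C8 rises to a double bond and C9-O2 to a triple bond.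

From the structures one would expect the group on C7 to matter. The forecaster reasoned that a 4-acetylphenyl group could conjugate with C7 and with the forming ketene. It reasoned that the transition state would profit from this somewhat more than the reactant. The forecaster thought that a 1,3-dioxolan-2-yl group could offer no such conjugation. It reasoned that the two oxygens of that group would pull through sigma bonds against positive character at C7. The forecaster expected the 4-acetylphenyl member to have the lower barrier, and it guessed a size for the gap between the two.

What follows is electronic energy at ωB97M-V/def2-TZVP on geometries from B3LYP-D3(BJ)/def2-SVP in the gas phase wherever nothing else is named, with each barrier counted from the reactant at its lowest located minimum. The blind forecast that the 4-acetylphenyl member would have the lower barrier does not hold: the barrier in electronic energy above the reactant at its lowest located minimum at ωB97M-V/def2-TZVP//B3LYP-D3(BJ)/def2-SVP in the gas phase for the 4-acetylphenyl member, 32.6 kcal/mol, is higher than that for the 1,3-dioxolan-2-yl member, 30.4 kcal/mol. On the gap, the blind forecast of 2.0 kcal/mol for the gap by which the 4-acetylphenyl member would lie below the other, both barriers taken in electronic energy above the reactant at its lowest located minimum at ωB97M-V/def2-TZVP//B3LYP-D3(BJ)/def2-SVP in the gas phase, came out 4.2 kcal/mol too large. Set side by side, the barrier in electronic energy above the reactant at its lowest located minimum at ωB97M-V/def2-TZVP//B3LYP-D3(BJ)/def2-SVP in the gas phase of the 1,3-dioxolan-2-yl member lies 2.2 kcal/mol below that of the 4-acetylphenyl member.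

Now to each transition state. The group on C7 stands next to O5. The bond to ask about is O5-C9, and then C9-C4. The charges are IAO charges and the bond orders are of Wiberg's kind, in the IAO basis, at B3LYP-D3(BJ)/def2-SVP. Of these two breaking bonds, at the transition state of the 4-acetylphenyl member, O5-C9 is further along than C9-C4. Turning to the other member, at the transition state of the 1,3-dioxolan-2-yl member, C9-C4 is less advanced than O5-C9. The two members are about the same in the mean share of their change in bond order that the two breaking bonds have made, the charge on O5, the charge on C9, the charge on C4 and the synchronicity, all at the transition state. As for the place of the saddle point on the path, the transition state is late in both members.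

The step ends with carbon monoxide set free beside `O=C=C(Cl)C(=O)C1OCCO1` or `CC(=O)c1ccc(C(=O)C(Cl)=C=O)cc1`, and for these end points the reaction energy in electronic energy between the separate, relaxed molecules of the two sides at ωB97M-V/def2-TZVP//B3LYP-D3(BJ)/def2-SVP in the gas phase for the 1,3-dioxolan-2-yl member, 14.4 kcal/mol, is lower than that for the 4-acetylphenyl member, 20.1 kcal/mol. A second pair of barriers stands beside the first: the barrier in electronic energy above the reactant at its lowest located minimum at B3LYP-D3(BJ)/def2-SVP in the gas phase for the 4-acetylphenyl member, 35.0 kcal/mol, is higher than that for the 1,3-dioxolan-2-yl member, 30.1 kcal/mol.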